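`Cl[C:8]#[N+:4][O-:2].CC(C)(C)/[CH:1]=[CH:7]/[N+](=O)[O-]`

Look at the ring of reacting atoms at the saddle point: five of them, C8, N4 and O2 from one molecule, C1 and C7 from the other. You can read the whole step off the labelled reaction, `Cl[C:8]#[N+:4][O-:2].CC(C)(C)/[CH:1]=[CH:7]/[N+](=O)[O-]>>CC(C)(C)[C@@H:1]1[C:8](Cl)=[N:4][O:2][C@H:7]1[N+](=O)[O-]`.

The three-atom partner is `Cl[C:8]#[N+:4][O-:2]`, with chlorine on C8, a formal positive charge on N4 and a formal negative charge on O2. The alkene is `CC(C)(C)/[CH:1]=[CH:7]/[N+](=O)[O-]`. Which group sits on which alkene carbon? C1 carries the tert-butyl group and C7 carries the nitro group.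

What has to happen? Two bonds form. C8-C1 forms, and O2-C7 forms. Inside the partners, C8-N4 drops to a double bond and C1-C7 drops to a single bond. The outcome is `CC(C)(C)[C@@H:1]1[C:8](Cl)=[N:4][O:2][C@H:7]1[N+](=O)[O-]`, a five-membered heterocycle as drawn, with chlorine still on C8.

The saddle point and the minima on both sides were optimised at B3LYP-D3(BJ)/def2-SVP in the gas phase. Every other level that you will meet below is a single point on those geometries.

Now the questions. How high is the barrier at the geometry's own level? What do the other levels give for it? By how much does each differ from the starting value, and in which direction?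

You need a convention for the energies: what follows is electronic energy at B3LYP-D3(BJ)/def2-SVP in the gas phase wherever nothing else is named, with each barrier counted from the separated molecules. For the barriers, on the geometries optimised at B3LYP-D3(BJ)/def2-SVP, the saddle point's and those of the minima on both sides, the barrier in electronic energy above the separated molecules in the gas phase comes to 4.7 kcal/mol at B3LYP-D3(BJ)/def2-SVP, 8.2 kcal/mol at B3LYP-D3(BJ)/def2-TZVP, 5.5 kcal/mol at PBE0-D3(BJ)/def2-SVP and 10.2 kcal/mol at ωB97M-V/def2-TZVP.

Next, the reaction energies, in the same order of levels. At the geometry's own level you find a reaction energy in electronic energy between the separate, relaxed molecules of the two sides at B3LYP-D3(BJ)/def2-SVP in the gas phase that comes to -52.2 kcal/mol. With the other basis set on the same functional there is a reaction energy in electronic energy between the separate, relaxed molecules of the two sides at B3LYP-D3(BJ)/def2-TZVP//B3LYP-D3(BJ)/def2-SVP in the gas phase that comes to -46.6 kcal/mol. The second functional yields a reaction energy in electronic energy between the separate, relaxed molecules of the two sides at PBE0-D3(BJ)/def2-SVP//B3LYP-D3(BJ)/def2-SVP in the gas phase that comes to -58.5 kcal/mol. The third comes with a reaction energy in electronic energy between the separate, relaxed molecules of the two sides at ωB97M-V/def2-TZVP//B3LYP-D3(BJ)/def2-SVP in the gas phase that comes to -59.0 kcal/mol.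

Back to the barrier, and to the shifts. Take the change of basis set at the start: set against B3LYP-D3(BJ)/def2-SVP, B3LYP-D3(BJ)/def2-TZVP//B3LYP-D3(BJ)/def2-SVP raises the barrier, counted from the separated molecules, by 3.5 kcal/mol, both in electronic energy in the gas phase. What about the second functional? Here, set against B3LYP-D3(BJ)/def2-SVP, PBE0-D3(BJ)/def2-SVP//B3LYP-D3(BJ)/def2-SVP moves the barrier, counted from the separated molecules, by 0.8 kcal/mol, which counts as about the same, both in electronic energy in the gas phase. And for the remaining level, set against B3LYP-D3(BJ)/def2-SVP, ωB97M-V/def2-TZVP//B3LYP-D3(BJ)/def2-SVP raises the barrier, counted from the separated molecules, by 5.5 kcal/mol, both in electronic energy in the gas phase.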